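In `C/[C:7](N)=[CH:4]/C[CH:8]=[O:2]>>C[C@:7]1(N)[O:2][C@H:8]2C[C@H:4]21` a methyl group and an amino group sit on C7, C4 bears one hydrogen and a methylene carbon, and that methylene carbon links C4 to the aldehyde carbon C8, whose oxygen is O2. The class of this step gathers steps that start from one molecule, drawn from a public data set and recomputed alike, in each of which, as here, a carbon-carbon bond forms, a carbon-oxygen bond forms, a carbon-carbon double bond becomes a single bond and a carbon-oxygen double bond becomes a single bond. The class takes in which changing bonds share an atom and leaves out all else in a structure; in size the members go up to 9 non-hydrogen atoms.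

What is the reactant? It is one open chain of five carbons, with a methyl end and an aldehyde end. Its C7-C4 double bond carries the amino group on C7, and one methylene carbon stands between that double bond and the aldehyde group.

Which bonds change? Two bonds form, C8-C4 and C7-O2: the aldehyde carbon joins C4, and its oxygen joins C7. C7-C4 drops to a single bond, and C8-O2 drops to a single bond. At the saddle point C7, C4, C8 and O2 form a ring of four atoms.

What is new in the product? It has a four-membered ring of C7, O2, C8 and C4 and a three-membered ring of C4, C8 and the methylene carbon, and the two rings share the C8-C4 bond. C7 now bears the methyl group, the amino group, O2 and C4; C8 and C4 each bear one hydrogen.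

Electronic energies in the gas phase, barriers from the minimum at the reactant end of the path; both levels on geometries from B3LYP-D3(BJ)/def2-SVP. 56.4 kcal/mol at B3LYP-D3(BJ)/def2-SVP, 54.7 kcal/mol at ωB97M-V/def2-TZVP: this step's barrier moves by -1.7 kcal/mol between the two. Eight of ten of the 118 steps of its class computed alike show a move between -4.7 kcal/mol and -1.2 kcal/mol, with a median of -2.7 kcal/mol: this step lies inside that span. In eight of ten or more of these steps the class's median, added to the barrier at B3LYP-D3(BJ)/def2-SVP, gave the barrier at ωB97M-V/def2-TZVP to within 2.0 kcal/mol: on a next step of the class computed alike allow for that much. Taken as it is, this step's barrier at B3LYP-D3(BJ)/def2-SVP misses the one at ωB97M-V/def2-TZVP by 1.7 kcal/mol; the sum with the median, 53.7 kcal/mol, is 1.0 kcal/mol off, within the allowance. This step is one of the 118 steps counted.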